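Start with the groups at the reacting atoms, as you see them in `Clc1cccc(-[c:5]2nc[cH:7][n:2][n:6]2)c1.c1coc([C:8]#[CH:3])n1>>Clc1cccc(-[c:5]2nc[cH:7][c:8](-c3ncco3)[cH:3]2)c1.[N:2]#[N:6]`. As drawn, from left to right, this step is a Diels-Alder reaction of a triazine or pyridazine with an alkyne in which dinitrogen leaves in the same kinetic step. From the saddle point the path followed at this level leads down to the aromatic ring and dinitrogen and passes the bicyclic adduct's geometry without stopping at a minimum. What sits on C5 in the triazine `Clc1cccc(-[c:5]2nc[cH:7][n:2][n:6]2)c1`? A chlorophenyl group, with its chlorine meta to the bond that joins the two rings. C5 bears no hydrogen, and its ring neighbours are N6 and an unlabelled nitrogen. C7 stands opposite C5 in the six-membered ring and bears one hydrogen, with N2 as one neighbour. And the alkyne `[CH:3]#[C:8]c1ncco1`? Its triple bond joins C8 and C3. C8 carries the oxazole ring, attached at the carbon between that ring's oxygen and nitrogen, and C3 is the terminal carbon with one hydrogen. Which end of the alkyne meets which ring carbon? The new bond C5-C3 joins the terminal carbon to the carbon with the chlorophenyl group, and the new bond C7-C8 joins the oxazole-bearing carbon to the ring carbon with hydrogen. C5-N6 and N2-C7 break, and N2 and N6 leave bonded to each other as dinitrogen, `N#N`. C3-C8, the triple bond of the alkyne, becomes a ring bond. The new ring in `Clc1cccc(-[c:5]2[cH:3][c:8](-c3ncco3)[cH:7]cn2)c1` is a pyridine, in which C8 bears the oxazole ring and C3, next to C5, bears hydrogen. Electronic energies in the gas phase, barriers from the separated molecules; both levels on geometries from B3LYP-D3(BJ)/def2-SVP. Between B3LYP-D3(BJ)/def2-SVP and B3LYP-D3(BJ)/def2-TZVP this step's barrier moves by +3.2 kcal/mol: from 17.6 kcal/mol to 20.8 kcal/mol. Computed alike, 296 steps of its class show a median move of +3.5 kcal/mol; the middle eight tenths reach from +2.7 kcal/mol to +5.0 kcal/mol: this step lies inside that span. Take the barrier at B3LYP-D3(BJ)/def2-SVP of a next step computed alike and add the median of its class; the barrier at B3LYP-D3(BJ)/def2-TZVP should lie within 1.5 kcal/mol of that: in the class itself that held for eight of ten or more of the steps. Taken as it is, this step's barrier at B3LYP-D3(BJ)/def2-SVP misses the one at B3LYP-D3(BJ)/def2-TZVP by 3.2 kcal/mol; adding the median gives 21.1 kcal/mol and leaves 0.3 kcal/mol: within the allowance. This step belongs to the 296 steps counted.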